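What has to happen to the bonds in `CC(=O)OC[C@:3]1([Cl:7])[N:6]=[N:1]1>>CC(=O)OC[C:3][Cl:7].[N:6]#[N:1]`?

As drawn, from left to right, this step is a loss of dinitrogen from a diazirine to a carbene.

Two bonds have to break, C3-N6 and C3-N1, and no bond between separate atoms has to be made. Both belong to the ring of the reactant `CC(=O)OC[C:3]1([Cl:7])[N:6]=[N:1]1`, a three-membered ring of C3, N6 and N1 with a double bond between the two nitrogens. C3 is the one carbon of this ring and holds two substituents: the chlorine Cl7 and a methylene group, whose oxygen carries an acetyl group as an ester. Once C3-N6 and C3-N1 are broken, N6 and N1 leave as `N#N`, joined by a triple bond. The other product is `CC(=O)OC[C:3][Cl:7]`, in which C3 has two neighbours, Cl7 and the methylene carbon, and is the carbene centre.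

Gas phase, electronic energies, barriers from the reactant at its lowest located minimum; the geometries come from B3LYP-D3(BJ)/def2-SVP. Between M06-2X/def2-TZVP and ωB97M-V/def2-TZVP this step's barrier moves by -2.5 kcal/mol: from 34.6 kcal/mol to 32.1 kcal/mol. For that change the class's median is -2.1 kcal/mol over 57 steps computed alike; eight of ten lie between -2.4 kcal/mol and -1.8 kcal/mol; this step lies under the lower end of that span. In eight of ten or more of these steps the class's median, added to the barrier at M06-2X/def2-TZVP, gave the barrier at ωB97M-V/def2-TZVP to within 0.3 kcal/mol: on a next step of the class computed alike allow for that much. If nothing is added, this step's barrier at M06-2X/def2-TZVP is 2.5 kcal/mol off the one at ωB97M-V/def2-TZVP; adding the median gives 32.5 kcal/mol and leaves 0.4 kcal/mol: outside the allowance. This step belongs to the 57 steps counted.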